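In `C1CO[B:1]([CH2:4][CH:9]=[CH2:6])O1.C[CH:7]=[O:8]>>C[C@@H:7]([CH2:6][CH:9]=[CH2:4])[O:8][B:1]1OCCO1`, boron B1 stands in a five-membered ring, bonded to two ring oxygens, the other two ring atoms being the methylene carbons of an ethylene glycol unit, and its remaining bond goes to C4, the methylene end of an allyl group. C4 is joined to the methine carbon C9, which carries a double bond to the terminal methylene C6. The boron compound is the cyclic boronic ester of ethylene glycol with that allyl group on boron. The other molecule is acetaldehyde: its carbonyl carbon C7 bears a methyl group and a hydrogen, and is double-bonded to the oxygen O8. The terminal carbon C6 bonds to the carbonyl carbon, and C6-C7 forms. The carbonyl oxygen binds to boron, where B1-O8 forms, and C4-B1 breaks. C6-C9 drops to a single bond, C9-C4 rises to a double bond, and O8-C7 drops to a single bond. At the saddle point the reacting atoms form a ring of six atoms, boat-shaped. In the product, C7 bears the methyl group, a hydrogen, O8 and C6, B1 bears O8 in place of C4, and C4 is a terminal methylene.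

The numbers of 37 reactions of our own computing, each, as drawn, an allylboration of an aldehyde, stand together on a card (a summary in numbers, counted over reactions of one class) of this reaction's class; without exception they pair 2-allyl-1,3,2-dioxaborolane with an aliphatic aldehyde, or a dimethyl allylic boronate with an aliphatic aldehyde or oxazole-2-carbaldehyde; for each the path counted is the one that passes through a boat-shaped saddle point. Measured from the separated molecules, every barrier here is an electronic energy at ωB97M-V/def2-TZVP//B3LYP-D3(BJ)/def2-SVP in the gas phase. Eight of ten barriers of the card lie between 9.1 kcal/mol and 14.3 kcal/mol; the median is 11.7 kcal/mol. The card checks itself: one member is left out and estimated by the median of the rest, and so each in turn; the mean miss is 1.8 kcal/mol, and 62% of the members are met within two kcal/mol. Without this reaction in the count the card's median, its estimate, is 11.7 kcal/mol. Computed for this reaction itself, the barrier is 11.7 kcal/mol. This barrier lies inside the span in which eight of ten of the card's barriers lie. The estimate came out exactly right, to the tenth; the card's mean error is 1.8 kcal/mol. At the saddle point, C6-C7: between 2.22 Å and 2.38 Å in eight of ten of the card's reactions, 2.28 Å by the card's estimate, 2.22 Å in the calculation; B1-O8: between 1.52 Å and 1.62 Å in eight of ten of the card's reactions, 1.57 Å by the card's estimate, 1.51 Å in the calculation; C4-B1: between 1.72 Å and 1.81 Å in eight of ten of the card's reactions, 1.77 Å by the card's estimate, 1.79 Å in the calculation.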